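Start at the sulfur of the reactant, `[CH2-:4][S@@+:9](C)[CH2:5][CH2:6]C(OC)OC`. What sits on S9? It has a formal positive charge and bears a methyl group, the methylene carbon C4 with a formal negative charge, and the methylene carbon C5. Next to C5 stands C6, a methylene carbon that holds H6 and is joined to a carbon with two methoxy groups. The reaction as drawn is `COC(OC)[CH2:6][CH2:5][S@+:9](C)[CH2-:4]>>C[S:9][CH3:4].COC(OC)[CH:6]=[CH2:5]`. As drawn, from left to right, this step is an alpha',beta elimination of a free sulfonium ylide over five centres, the ylide carbon taking the beta hydrogen, giving an alkene and a sulfide. Which bonds change between the named atoms? H6-C6 breaks, H6-C4 forms, and C5-S9 breaks. And C6-C5? It rises to a double bond. What is new in the products? In `C[S:9][CH3:4]`, C4 bears three hydrogens and is a methyl group on a neutral S9. In `[CH2:5]=[CH:6]C(OC)OC`, the new double bond joins C5, a methylene end, to C6, which now bears a single hydrogen.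

In this class one molecule passes through the saddle point; its barriers here are measured from the reactant at its lowest located minimum, at B3LYP-D3(BJ)/def2-SVP, gas phase, on that level's own geometries and harmonic frequencies. To the electronic barrier is added the change in zero-point energy, the energy that a molecule's vibrations keep even at absolute zero. This step's barrier: 10.9 kcal/mol in electronic energy, 8.8 kcal/mol with zero-point energy; the correction is -2.1 kcal/mol. With 62 of the class's steps counted the median correction is -2.2 kcal/mol; four in five range from -2.4 kcal/mol to -1.9 kcal/mol; the step told here lies inside that range. Expect a further step's barrier with zero-point energy to be its electronic barrier less 2.2 kcal/mol, with a margin of 0.3 kcal/mol, as in at least four of five counted steps of the class. 10.9 kcal/mol less 2.2 kcal/mol leaves 8.7 kcal/mol; computed: 8.8 kcal/mol; the gap, 0.1 kcal/mol, lies inside the margin. This step's electronic barrier is better taken from ωB97M-V/def2-TZVP, which on the same geometries gives 19.7 kcal/mol.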